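`COC[C@H:8](C)[OH:9].FC[CH:7]=[O:5]`

Two groups sit on the carbon C8 in `COC[C@H:8](C)[OH:9].FC[CH:7]=[O:5]>>COC[C:8](C)=[O:9].FC[CH2:7][OH:5]`: a methyl group and a methoxymethyl group, beside the hydroxyl oxygen O9 and the hydrogen H8. In the other partner, C7 is a carbonyl carbon double-bonded to O5, with a fluoromethyl group next to it. As drawn, from left to right, this step is an uncatalysed transfer of two hydrogens from an alcohol to a carbonyl group. As drawn, H8 passes from C8 to C7, and H9 passes from O9 to O5. The bonds H8-C8 and O9-H9 break, and the bonds H8-C7 and H9-O5 form. C8-O9 rises to a double bond, and C7-O5 drops to a single bond.

From these structures alone, H8 would be expected to move as a hydride and H9 as a proton. The forecaster reasoned that the methyl and methoxymethyl groups would leave C8 an ordinary source of hydride. It reasoned that the fluoromethyl group would make C7 a better hydride acceptor than the carbon of a plain aldehyde. The forecaster argued that a hydride would still have to leave a neutral carbon with no Lewis acid to organise the oxygens, and it judged that this would work against the fluorine. The forecaster pictured H9 sliding toward O5 while H8 stayed mostly bound to C8. It concluded that O9-H9 would change before H8-C7. It expected a saddle point lying roughly midway, with both hydrogens partly transferred. It also expected a single saddle point with no intermediate, so that the path would run in one continuous stage.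

What follows is electronic energy at B3LYP-D3(BJ)/def2-SVP in the gas phase, with each barrier counted from the complex of the two partners, wherever nothing else is named. For the bonds, charges are IAO charges and bond orders are Wiberg bond orders in the IAO basis. The atoms to watch on the climb are H8 and H9, each between its two heavy neighbours. At 50% of the stretch of the path in which the bonds change, the electronic energy at B3LYP-D3(BJ)/def2-SVP in the gas phase is 24.8 kcal/mol above the complex of the two partners, with H8-C7 at 1.35 Å (bond order 0.43), H9-O5 at 1.26 Å (0.37), H8-C8 at 1.31 Å (0.49), O9-H9 at 1.13 Å (0.51).

Where does the transition state lie? The transition state is reached at 52% of the stretch of the path in which the bonds change. The blind forecast that the transition state would be central holds: the four forming and breaking bonds have made 48% of their change in bond order at the transition state, on average: by that measure (under 40% early, over 60% late) it is central; where it lies on the way, in per cent of the stretch, is another measure.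

How high is that saddle point? The calculation arrives at a barrier that comes to 31.0 kcal/mol above the complex of the two partners, in electronic energy at ωB97M-V/def2-TZVP//B3LYP-D3(BJ)/def2-SVP in the gas phase. The path's own profile has a barrier that comes to 25.0 kcal/mol above the complex of the two partners, in electronic energy at B3LYP-D3(BJ)/def2-SVP in the gas phase. The blind forecast of 29.0 kcal/mol for the barrier in electronic energy above the complex of the two partners at B3LYP-D3(BJ)/def2-SVP in the gas phase turned out 4.0 kcal/mol too high.

As for the form of the path, the blind forecast that the path would run in one stage holds: the path runs in one stage. Do the bonds change together or one after the other? Along the path H8-C8 and O9-H9 change together. The blind forecast that O9-H9 would change before H8-C7 along the path stays open: the calculation does not settle it.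

Then H8-C8 and O9-H9 are the bonds to look at again, with H8 and H9 now on their new partners C7 and O5. At 95% of the stretch of the path in which the bonds change, the electronic energy at B3LYP-D3(BJ)/def2-SVP in the gas phase is 3.1 kcal/mol above the complex of the two partners, with H8-C7 at 1.10 Å (bond order 0.90), H9-O5 at 0.98 Å (0.77), H8-C8 at 1.94 Å (0.04), O9-H9 at 1.64 Å (0.10). The path goes on beyond the point at 95% of that stretch: the energy there is still 8.3 kcal/mol above the minimum at the product end of the path. The step carries a reaction energy of -5.2 kcal/mol between the minima at the two ends of the path, in electronic energy at B3LYP-D3(BJ)/def2-SVP in the gas phase.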